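Which number do I quote as the barrier of this step, when one saddle point seems to have several?

Start with the drawing: `CC(C)/[CH:7]=[S+:5]/[O-:4].C[C:2](C(=O)C(F)(F)F)=[CH2:9]>>CC(C)[C@@H:7]1[S:5][O:4][C@:2](C)(C(=O)C(F)(F)F)[CH2:9]1`. On the left, C7 carries an isopropyl group and a hydrogen, and a double bond joins it to S5, which bears O4. In the partner, C2 carries a methyl group and a trifluoroacetyl group, and a double bond joins it to the methylene end C9. The bonds C7-C9 and O4-C2 form, so a ring of five atoms closes: C7, S5, O4, C2 and C9. C7-S5 and C9-C2 each drop to a single bond.

The step drawn here, read from left to right, is a 1,3-dipolar cycloaddition of a sulfine (a thiocarbonyl oxide) to an alkene.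

The forecaster reasoned that the trifluoroacetyl group should bring the barrier down by lowering the alkene's orbital energies. It reasoned that the O4-C2 bond would cost more at a tertiary carbon. The forecaster argued that two pi bonds would be traded for two sigma bonds. It expected a weak sulfur-oxygen single bond in the ring to hold back the energy released.

To put a height on the step, we need a convention: what follows is electronic energy at ωB97M-V/def2-TZVP on geometries from B3LYP-D3(BJ)/def2-SVP in the gas phase wherever nothing else is named, with each barrier counted from the separated molecules. The calculation finds a 15.6 kcal/mol barrier in electronic energy above the separated molecules at ωB97M-V/def2-TZVP//B3LYP-D3(BJ)/def2-SVP in the gas phase. The blind forecast of 15.0 kcal/mol for the barrier in electronic energy above the separated molecules at ωB97M-V/def2-TZVP//B3LYP-D3(BJ)/def2-SVP in the gas phase came out 0.6 kcal/mol too low, which counts as a hit.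

Now go from one kind of energy to the next. Zero-point energy brings us to a 16.7 kcal/mol barrier in electronic energy with zero-point energy above the separated molecules at ωB97M-V/def2-TZVP//B3LYP-D3(BJ)/def2-SVP in the gas phase. On the geometry's own level, going from electronic energy to electronic energy with zero-point energy at B3LYP-D3(BJ)/def2-SVP in the gas phase raises the barrier, counted from the separated molecules, by 1.1 kcal/mol. Enthalpy comes next, with a 16.3 kcal/mol barrier in enthalpy above the separated molecules at ωB97M-V/def2-TZVP//B3LYP-D3(BJ)/def2-SVP in the gas phase. Beside that stands a shift of its own: going from electronic energy to enthalpy at B3LYP-D3(BJ)/def2-SVP in the gas phase moves the barrier, counted from the separated molecules, by 0.7 kcal/mol, which counts as about the same.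

The free energy of activation is the free energy of the saddle point minus that of the starting molecules. The harmonic treatment yields a 30.0 kcal/mol barrier in free energy (harmonic, 1 atm) above the separated molecules at ωB97M-V/def2-TZVP//B3LYP-D3(BJ)/def2-SVP in the gas phase. For comparison, going from electronic energy to free energy (harmonic, 1 atm) at B3LYP-D3(BJ)/def2-SVP in the gas phase raises the barrier, counted from the separated molecules, by 14.4 kcal/mol. With the low modes after Grimme, the climb comes out as a 30.9 kcal/mol barrier in free energy (low modes after Grimme, 1 atm) above the separated molecules at ωB97M-V/def2-TZVP//B3LYP-D3(BJ)/def2-SVP in the gas phase. The other standard state brings a 28.1 kcal/mol barrier in free energy (harmonic, 1 M) above the separated molecules at ωB97M-V/def2-TZVP//B3LYP-D3(BJ)/def2-SVP in the gas phase, and with the Grimme treatment a 29.0 kcal/mol barrier in free energy (low modes after Grimme, 1 M) above the separated molecules at ωB97M-V/def2-TZVP//B3LYP-D3(BJ)/def2-SVP in the gas phase.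

Now keep the geometries and change the method. The barrier in electronic energy above the separated molecules in the gas phase, always with the saddle point and the minima on both sides as optimised at B3LYP-D3(BJ)/def2-SVP, comes to 2.6 kcal/mol at B3LYP-D3(BJ)/def2-SVP, 12.4 kcal/mol at B3LYP-D3(BJ)/def2-TZVP, 8.4 kcal/mol at ωB97X-D/def2-SVP, 18.1 kcal/mol at ωB97X-D/def2-TZVP and 15.6 kcal/mol at ωB97M-V/def2-TZVP. Taken one at a time, in electronic energy in the gas phase, the change from B3LYP-D3(BJ)/def2-SVP to B3LYP-D3(BJ)/def2-TZVP//B3LYP-D3(BJ)/def2-SVP raises the barrier, counted from the separated molecules, by 9.9 kcal/mol. Next, in electronic energy in the gas phase, the change from B3LYP-D3(BJ)/def2-SVP to ωB97X-D/def2-SVP//B3LYP-D3(BJ)/def2-SVP raises the barrier, counted from the separated molecules, by 5.9 kcal/mol. Then, in electronic energy in the gas phase, the change from B3LYP-D3(BJ)/def2-SVP to ωB97X-D/def2-TZVP//B3LYP-D3(BJ)/def2-SVP raises the barrier, counted from the separated molecules, by 15.5 kcal/mol.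

Where does the step lead? The path ends with a -25.3 kcal/mol reaction energy in electronic energy between the minima at the two ends of the path at ωB97M-V/def2-TZVP//B3LYP-D3(BJ)/def2-SVP in the gas phase. Its ends also show a -30.2 kcal/mol reaction energy in electronic energy between the minima at the two ends of the path at B3LYP-D3(BJ)/def2-SVP in the gas phase. The two sides have a -34.0 kcal/mol reaction energy in electronic energy between the separate, relaxed molecules of the two sides at ωB97M-V/def2-TZVP//B3LYP-D3(BJ)/def2-SVP in the gas phase. The blind forecast of -22.0 kcal/mol for the reaction energy in electronic energy between the separate, relaxed molecules of the two sides at ωB97M-V/def2-TZVP//B3LYP-D3(BJ)/def2-SVP in the gas phase came out 12.0 kcal/mol too high.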